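Look first at what sits on the reacting atoms in `C[C:5](C(F)F)=[CH2:8].Clc1ccc([C:2](=[O:4])[O:1][OH:7])cc1>>C[C@@:5]1(C(F)F)[CH2:8][O:7]1.Clc1ccc([C:2]([OH:4])=[O:1])cc1`. C5 carries a methyl group and a difluoromethyl group, and C8 is a methylene end. In the other molecule O7 is the outer oxygen of the peroxide unit. It holds H7 and is bonded to O1, and O1 leads to C2, which also bears O4 and a benzene ring with a chlorine in the para position. What has to change? The bonds C8-O7, C5-O7 and H7-O4 form, and O7-H7 and O7-O1 break.

The step drawn here, read from left to right, is an epoxidation of an alkene by a peracid (the Prilezhaev reaction).

What barrier should you expect from these groups? The forecaster reasoned that the methyl group would raise the electron density of the double bond. It reasoned that the difluoromethyl group on C5 would pull density back out of the pi bond. It judged that the chlorine on the ring would make the peroxide oxygen a bit more electrophilic. It expected a barrier somewhat above that of a simple disubstituted alkene with a good peracid. And the energy of the whole step? The forecaster thought that two carbon-oxygen sigma bonds and the strong H7-O4 bond would repay the pi bond and the weak O7-O1 bond, so the step should be strongly exothermic.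

So what does the calculation say? First the convention: unless the sentence names something else, read every energy as electronic energy at ωB97M-V/def2-TZVP on geometries from B3LYP-D3(BJ)/def2-SVP in the gas phase and every barrier as measured from the separated molecules. How high is the barrier, then? The calculation gives a 24.1 kcal/mol barrier in electronic energy above the separated molecules at ωB97M-V/def2-TZVP//B3LYP-D3(BJ)/def2-SVP in the gas phase. The blind forecast of 18.0 kcal/mol for the barrier in electronic energy above the separated molecules at ωB97M-V/def2-TZVP//B3LYP-D3(BJ)/def2-SVP in the gas phase was 6.1 kcal/mol too low.

Is that the only number you could quote for this saddle point? Bring in zero-point energy, and you have a 23.7 kcal/mol barrier in electronic energy with zero-point energy above the separated molecules at ωB97M-V/def2-TZVP//B3LYP-D3(BJ)/def2-SVP in the gas phase. Enthalpy then gives a 23.8 kcal/mol barrier in enthalpy above the separated molecules at ωB97M-V/def2-TZVP//B3LYP-D3(BJ)/def2-SVP in the gas phase. What about free energy? Here you read a 35.0 kcal/mol barrier in free energy (harmonic, 1 atm) above the separated molecules at ωB97M-V/def2-TZVP//B3LYP-D3(BJ)/def2-SVP in the gas phase.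

The treatment of low modes after Grimme gives each vibration an entropy between that of a harmonic oscillator and that of a free rotor, closer to the rotor the softer the vibration, while zero-point energy and enthalpy stay harmonic. With that treatment you get a 36.9 kcal/mol barrier in free energy (low modes after Grimme, 1 atm) above the separated molecules at ωB97M-V/def2-TZVP//B3LYP-D3(BJ)/def2-SVP in the gas phase. A change of standard state brings a 35.0 kcal/mol barrier in free energy (low modes after Grimme, 1 M) above the separated molecules at ωB97M-V/def2-TZVP//B3LYP-D3(BJ)/def2-SVP in the gas phase.

And at other levels? With the saddle point and the minima on both sides kept as optimised at B3LYP-D3(BJ)/def2-SVP, the barrier in electronic energy above the separated molecules in the gas phase comes to 13.0 kcal/mol at B3LYP-D3(BJ)/def2-SVP, 15.9 kcal/mol at B3LYP/6-31G(d), 26.3 kcal/mol at M06-2X/6-311+G(d,p), 18.3 kcal/mol at PBE0-D3(BJ)/def2-TZVP and 24.1 kcal/mol at ωB97M-V/def2-TZVP.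

Last comes the medium. The barrier, counted from the separated molecules, moves by 0.2 kcal/mol on the way from the gas phase into the SMD (solvation model based on density) continuum model of toluene, at B3LYP-D3(BJ)/def2-SVP, in electronic energy: the two values count as about the same. For the other solvent, the barrier, counted from the separated molecules, falls by 1.3 kcal/mol on the way from the gas phase into the SMD (solvation model based on density) continuum model of acetonitrile, at B3LYP-D3(BJ)/def2-SVP, in electronic energy.

Where does the step lead? The path closes with a reaction energy that comes to -54.0 kcal/mol in electronic energy between the minima at the two ends of the path at ωB97M-V/def2-TZVP//B3LYP-D3(BJ)/def2-SVP in the gas phase. As for the overall energy, the blind forecast of -52.0 kcal/mol for the reaction energy in electronic energy between the separate, relaxed molecules of the two sides at ωB97M-V/def2-TZVP//B3LYP-D3(BJ)/def2-SVP in the gas phase was 0.8 kcal/mol too low, which counts as a hit.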